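When someone quotes "the barrier" of a reaction, which number do they actually mean?

Let us take one real step and read it from the drawing: `FC(F)(F)/[CH:6]=[CH:9]/[CH:7]=[CH2:5].N#C[C:8]#[CH:1]>>N#C[C:8]1=[CH:1][C@@H:6](C(F)(F)F)[CH:9]=[CH:7][CH2:5]1`. The trifluoromethyl group sits on C6, at one end of the diene, and next to C6 stands C9, its partner in the same double bond. The other end of the diene, C5, is a methylene end. On the alkyne, the cyano group sits on C8, while C1 carries a hydrogen.

As drawn, from left to right, this step is a Diels-Alder reaction with an alkyne as the dienophile.

C5-C8 forms and C6-C1 forms, and the product holds a ring of six atoms. C5-C7 drops to a single bond, C9-C6 drops to a single bond, and C7-C9 rises to a double bond. C8-C1, drawn triple in the alkyne, is drawn double in the product.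

Now for your question. How high is the saddle point between these two ends? What happens to that number when we change the kind of energy, then the method, then the medium? We need a starting convention. Unless the sentence names something else, read every energy as electronic energy at ωB97M-V/def2-TZVP on geometries from B3LYP-D3(BJ)/def2-SVP in the gas phase and every barrier as measured from the separated molecules.

On that footing, the calculation gives a 20.1 kcal/mol barrier at ωB97M-V/def2-TZVP//B3LYP-D3(BJ)/def2-SVP in the gas phase, in electronic energy, above the separated molecules. Next in line comes a 21.2 kcal/mol barrier at ωB97M-V/def2-TZVP//B3LYP-D3(BJ)/def2-SVP in the gas phase, in electronic energy with zero-point energy, above the separated molecules.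

The enthalpy of activation is the enthalpy of the transition state minus the enthalpy of the reactants. For this step, that means a 20.3 kcal/mol barrier at ωB97M-V/def2-TZVP//B3LYP-D3(BJ)/def2-SVP in the gas phase, in enthalpy, above the separated molecules. Compared at the geometry's own level, the barrier, counted from the separated molecules, moves by 0.2 kcal/mol when enthalpy takes the place of electronic energy at B3LYP-D3(BJ)/def2-SVP in the gas phase: the two values count as about the same.

Free energy brings a 32.6 kcal/mol barrier at ωB97M-V/def2-TZVP//B3LYP-D3(BJ)/def2-SVP in the gas phase, in free energy (harmonic, 1 atm), above the separated molecules. In the same comparison, the barrier, counted from the separated molecules, rises by 12.5 kcal/mol when free energy (harmonic, 1 atm) takes the place of electronic energy at B3LYP-D3(BJ)/def2-SVP in the gas phase. A different treatment of the low modes gives a 33.0 kcal/mol barrier at ωB97M-V/def2-TZVP//B3LYP-D3(BJ)/def2-SVP in the gas phase, in free energy (low modes after Grimme, 1 atm), above the separated molecules, and here the barrier, counted from the separated molecules, rises by 12.9 kcal/mol when free energy (low modes after Grimme, 1 atm) takes the place of electronic energy at B3LYP-D3(BJ)/def2-SVP in the gas phase. A change of standard state gives a 30.7 kcal/mol barrier at ωB97M-V/def2-TZVP//B3LYP-D3(BJ)/def2-SVP in the gas phase, in free energy (harmonic, 1 M), above the separated molecules, and here the barrier, counted from the separated molecules, rises by 10.6 kcal/mol when free energy (harmonic, 1 M) takes the place of electronic energy at B3LYP-D3(BJ)/def2-SVP in the gas phase. With both treatments in place, the calculation has a 31.1 kcal/mol barrier at ωB97M-V/def2-TZVP//B3LYP-D3(BJ)/def2-SVP in the gas phase, in free energy (low modes after Grimme, 1 M), above the separated molecules, and the barrier, counted from the separated molecules, rises by 11.0 kcal/mol when free energy (low modes after Grimme, 1 M) takes the place of electronic energy at B3LYP-D3(BJ)/def2-SVP in the gas phase.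

What does the method do to the number? Level after level on the same structures (the saddle point and the minima on both sides, from B3LYP-D3(BJ)/def2-SVP), the barrier in electronic energy above the separated molecules in the gas phase reads 13.9 kcal/mol at B3LYP-D3(BJ)/def2-SVP, 18.4 kcal/mol at M06-2X/6-311+G(d,p), 20.2 kcal/mol at ωB97X-D/6-311+G(d,p) and 20.1 kcal/mol at ωB97M-V/def2-TZVP. Taking each method in turn, going from B3LYP-D3(BJ)/def2-SVP to M06-2X/6-311+G(d,p)//B3LYP-D3(BJ)/def2-SVP, in electronic energy in the gas phase, raises the barrier, counted from the separated molecules, by 4.5 kcal/mol. For the other one, going from B3LYP-D3(BJ)/def2-SVP to ωB97X-D/6-311+G(d,p)//B3LYP-D3(BJ)/def2-SVP, in electronic energy in the gas phase, raises the barrier, counted from the separated molecules, by 6.3 kcal/mol.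

And the medium? Going from the gas phase to a conductor-like polarizable continuum model of acetonitrile at B3LYP-D3(BJ)/def2-SVP, in electronic energy, moves the barrier, counted from the separated molecules, by 0.2 kcal/mol: the two values count as about the same. With the other model of that solvent, going from the gas phase to the SMD (solvation model based on density) continuum model of acetonitrile at B3LYP-D3(BJ)/def2-SVP, in electronic energy, moves the barrier, counted from the separated molecules, by 0.4 kcal/mol: the two values count as about the same. In the second solvent, going from the gas phase to a conductor-like polarizable continuum model of toluene at B3LYP-D3(BJ)/def2-SVP, in electronic energy, moves the barrier, counted from the separated molecules, by 0.2 kcal/mol: the two values count as about the same. And with its other model, going from the gas phase to the SMD (solvation model based on density) continuum model of toluene at B3LYP-D3(BJ)/def2-SVP, in electronic energy, moves the barrier, counted from the separated molecules, by 0.2 kcal/mol: the two values count as about the same.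

Where does the step lead? The step ends with a reaction energy of -66.8 kcal/mol at ωB97M-V/def2-TZVP//B3LYP-D3(BJ)/def2-SVP in the gas phase, in electronic energy, between the minima at the two ends of the path. The path also has a reaction energy of -64.6 kcal/mol at B3LYP-D3(BJ)/def2-SVP in the gas phase, in electronic energy, between the minima at the two ends of the path.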